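`c1ccc(O[C:5]2=[CH:3][CH2:7][CH2:9]2)cc1`

The bonds to account for are C9-C7, C9-C5, C3-C7 and C5-C3, and they change in the reaction `c1ccc(O[C:5]2=[CH:3][CH2:7][CH2:9]2)cc1>>c1ccc(O[C:5]([CH:3]=[CH2:7])=[CH2:9])cc1`. As drawn, from left to right, this step is an electrocyclic ring opening of a cyclobutene.

The reactant is a four-membered carbon ring made up of C5, C3, C7 and C9. Read around the ring, C5 is doubly bonded to C3, C3 is singly bonded to C7, C7 is singly bonded to C9, and C9 is singly bonded back to C5. The product is an open chain of the same four carbons, in the sequence C9, C5, C3, C7, with a double bond at each end of the chain and a single bond in its middle. One molecule goes in and one comes out, and the two are isomers: no atom enters or leaves.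

Bond by bond, the account runs as follows. C9-C7 breaks, and this opens the ring. C9-C5 rises to a double bond. C3-C7 rises to a double bond. C5-C3 drops to a single bond. No link appears between atoms that were unbonded in the reactant: C9-C5, C3-C7 and C5-C3 each join the same pair of atoms on both sides of the arrow and differ only in bond order. C9 and C7, bonded neighbours in the ring, end up as the two termini of the chain, each of them a methylene end.

Now the groups on these atoms. C5 carries the phenoxy group through its oxygen atom and has no hydrogen; that carbon-oxygen bond is the same on both sides of the arrow. C3 carries one hydrogen and no other group. C7 and C9 each carry two hydrogens, which means that the two ends of the breaking bond bear hydrogens alone. The phenoxy group stands next to C9, on the neighbouring atom C5, while C7 lies on the other side of C3. The phenyl ring hangs on the oxygen atom, and none of its bonds is among those that change.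

Energies are electronic, at B3LYP-D3(BJ)/def2-SVP in the gas phase, counted from the minimum at the reactant end of the path; how far a bond has come means the share made of its change in Wiberg bond order between the path's two ends. The step has a barrier of 36.0 kcal/mol and a reaction energy of -6.6 kcal/mol. The saddle point in numbers: C9-C7 2.16 Å (bond order 0.61). 42%: so far the breaking bond has come at the saddle point; over 210 steps of the class, computed alike, the median is 45%, and the middle eight tenths run from 41% to 49%: this step lies at the lower edge of that span. Of these steps the half with a reaction energy of -9.5 kcal/mol or under has its saddle points at a median of 46%, the other half at 43%: in this class the two halves do not part clearly; this step is of the less downhill half. Beside two other classes computed alike, from the most downhill on, each with its median reaction energy and the median of how far the bonds have come at its saddle points: 3,848 steps of the kind a Diels-Alder reaction: -34.9 kcal/mol, 35%; 66 steps of the kind a transfer of two hydrogens from formic acid to a carbonyl group, drawn as one step: -17.7 kcal/mol, 42%; this step's own class, 210 steps: -9.5 kcal/mol, 45%.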